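Looking at `[H]/N=[C:3](\N)[CH:1]=O` and `C[CH:7]=[CH2:5]`, the forecaster thought at once of the alkene wedging itself into the single bond between the amidine carbon and the formyl carbon. The product is `[H]/N=[C:3](\N)[CH:7](C)[CH2:5][CH:1]=O`. Read off the drawings, C3-C1 breaks, C7-C3 forms and C5-C1 forms, and the four reacting atoms make a ring of four atoms at the saddle point.

The forecaster reasoned that a four-centre exchange of this kind has poor orbital overlap and no catalyst to help. The barrier should therefore be very high, it argued, near a large share of what a carbon-carbon single bond is worth. The forecaster thought that the formyl group migrates fairly well because its carbonyl group can take up electron density. It reasoned that the amino group steadies the amidine carbon. Both effects were expected to keep the barrier under that of a plain alkane-type insertion.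

On geometry, the forecaster judged that the unsubstituted alkene carbon should bond to the formyl carbon more readily than the methyl-bearing carbon bonds to the amidine carbon. The contact between C7 and C3 was therefore expected to be long at the transition state. The forecaster assumed that C3-C1 would have to be stretched a good deal beyond a normal single bond. With one bond strongly stretched, one new bond advanced and the other long, the forecaster concluded that the transition state would be central.

The RGD1 data set reports no path followed from this saddle point at a DFT level; it assigned the saddle point to this reaction with a trained classifier. The saddle point and the energies are the set's: electronic energies at B3LYP-D3/TZVP in the gas phase, each side as the set optimised it, each molecule on its own. Ours, at B3LYP-D3(BJ)/def2-SVP on the set's geometries, are the bond orders (Wiberg, IAO basis) and the IAO charges.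

The contact at the methyl-bearing carbon comes up at the start of the geometry. The optimised saddle point has C7-C3 measuring 2.28 Å at the transition state. The forecast of 2.30 Å for C7-C3 is 0.02 Å longer than the calculated value and counts as a hit. At the other side of the four-atom ring the structure shows C5-C1 measuring 1.62 Å. The bond between the amidine and formyl carbons is the next to look at, with C3-C1 measuring 1.88 Å. For this bond, the forecast of 2.15 Å for C3-C1 is 0.27 Å longer than the calculated value.

Bond orders tell how much of each change is in place. C5-C1 has made 78% of its change in bond order, and C3-C1 has made 45% of its change in bond order. C7-C3 has made 25% of its change in bond order. The old alkene bond carries a C7-C5 bond order of 1.14. On average the three forming and breaking bonds stand at 50% of their change in bond order. On the position of the saddle point: the blind forecast that the transition state would be central holds: the transition state is central.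

That leaves the energies. The step as a whole has a -23.4 kcal/mol reaction energy. The way back meets a reverse barrier above the product that comes to 75.8 kcal/mol. In the forward direction the calculation gives a barrier of 52.3 kcal/mol above the separate reactants. Against that figure, the blind forecast of 85.0 kcal/mol for the barrier lies 32.7 kcal/mol over the calculated value.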